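`COC(=O)C[N+:4](=[CH2:9])[O-:2].CC(=O)O[CH:6]=[CH2:1]`

Let us put the ring of five atoms on the board and walk around it: C9, N4, O2, C1, C6, and back to C9. Three of these atoms come from one molecule and two from the other. Here is the reaction as drawn: `COC(=O)C[N+:4](=[CH2:9])[O-:2].CC(=O)O[CH:6]=[CH2:1]>>COC(=O)C[N:4]1[CH2:9][C@@H:6](OC(C)=O)[CH2:1][O:2]1`. As drawn, from left to right, this step is a 1,3-dipolar cycloaddition of a nitrone to an alkene.

Take the left-hand molecule, `[CH2:9]=[N+:4]([O-:2])CC(=O)OC`. N4 carries the formal positive charge, O2 the formal negative charge, and C9 is a methylene end joined to N4 by a double bond. N4 also bears a side chain that ends in the methyl ester group, and that chain stays outside the ring. Now the partner, `[CH2:1]=[CH:6]OC(C)=O`. C6 and C1 share a double bond, C6 carries the acetoxy group, and C1 is the methylene end.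

Comparing the two sides of the arrow, we see two bonds form, C9-C6 and O2-C1. C9-N4 drops to a single bond, and so does C6-C1. The formal charges on N4 and O2 are gone on the right, where the acetoxy group stays on C6 and the ester side chain stays on N4.

The path has a single stage. We want energies and bond orders next. Unless something else is named, barriers are counted from the complex of the two partners and given in electronic energy, in the gas phase, at B3LYP-D3(BJ)/def2-SVP. The bond orders are of Wiberg's kind, in the IAO basis.

We walk the endo path from the reactant end, with our eyes on two atom pairs, C9 with C6 and O2 with C1. 2% into the stretch of the path in which the bonds change, the electronic energy at B3LYP-D3(BJ)/def2-SVP in the gas phase stands at 3.5 kcal/mol above the complex of the two partners; C9-C6 is 2.77 Å long (bond order 0.05), O2-C1 is 2.58 Å long (0.06).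

Where does the transition state lie? 52% of the stretch of the path in which the bonds change lies before the transition state. And how does that place grade, judged by the bonds? Early or late is judged here by the bond orders: on average the two forming bonds have come 40% of their way at the transition state (early under 40%, late over 60%), which makes it central; the place on the way, in per cent of the stretch, is a second measure.

How high is that saddle point? The climb to it comes out as a 14.4 kcal/mol barrier at B3LYP-D3(BJ)/def2-SVP in the gas phase, in electronic energy, above the complex of the two partners. Beside it stands an 18.5 kcal/mol barrier at ωB97M-V/def2-TZVP//B3LYP-D3(BJ)/def2-SVP in the gas phase, in electronic energy, above the complex of the two partners.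

Back at the board, we return to C9-C6 and O2-C1. 52% into the stretch of the path in which the bonds change, the electronic energy at B3LYP-D3(BJ)/def2-SVP in the gas phase stands at 14.4 kcal/mol above the complex of the two partners; C9-C6 is 2.14 Å long (bond order 0.41), O2-C1 is 2.10 Å long (0.37).

At 52% of that stretch the path is not yet at its end: the energy there lies 39.3 kcal/mol above the minimum at the product end of the path. The calculation gives a reaction energy of -24.9 kcal/mol at B3LYP-D3(BJ)/def2-SVP in the gas phase, in electronic energy, between the minima at the two ends of the path.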